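What can be trusted before any calculation? Only the drawing, so start there. In `[CH:3]#[N+:9][CH2-:5]` the methine carbon C3 is triply bonded to the formally positive N9, and N9 carries the formally negative methylene carbon C5. In `CC(=O)O[CH:1]=[CH2:8]` the double bond joins C1, which bears the acetoxy group, to C8, a bare methylene end. Each molecule offers two reacting ends, so two pairings are open.

Which bonds does each pairing make? Path 1 is `[CH:3]#[N+:9][CH2-:5].CC(=O)O[CH:1]=[CH2:8]>>CC(=O)O[C@@H:1]1[CH2:5][N:9]=[CH:3][CH2:8]1`: C3-C8 forms and C5-C1 forms. Path 2 is `[CH:3]#[N+:9][CH2-:5].CC(=O)O[CH:1]=[CH2:8]>>CC(=O)O[C@@H:1]1[CH:3]=[N:9][CH2:5][CH2:8]1`: here C3-C1 forms and C5-C8 forms. On either path C1-C8 drops to a single bond and C3-N9 drops from a triple to a double bond. Each product is a five-membered ring with one nitrogen in it: `CC(=O)O[C@H:1]1[CH2:8][CH:3]=[N:9][CH2:5]1` on path 1 and `CC(=O)O[C@@H:1]1[CH:3]=[N:9][CH2:5][CH2:8]1` on path 2. The carbon with the acetoxy group ends up bonded to C5 on path 1 and to C3 on path 2.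

Which pairing should have the lower barrier? The forecaster reasoned that the filled frontier orbital of the first molecule would be weighted on C5, which is probably mistaken, since in a simple nitrile ylide that orbital is usually weighted on the nitrile carbon, here C3. It thought that the acetoxy oxygen would push density toward C8 and leave the empty orbital of the alkene weighted on C1. In line with its premise about C5, the forecaster judged that C3 would be the electrophilic end, suited to C8, though C3 is probably the nucleophilic end. Path 2 would force C5 onto C8 and C3 onto C1, and that pairing was thought to give weaker polar stabilization. The forecaster expected that path 1 would have the lower barrier.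

Here the level is ωB97M-V/def2-TZVP//B3LYP-D3(BJ)/def2-SVP in the gas phase, energies are told in electronic energy and a barrier is measured from the separated molecules, save where something else is named. On the two barriers, the blind forecast that path 1 would have the lower barrier does not hold: the barrier in electronic energy above the separated molecules at ωB97M-V/def2-TZVP//B3LYP-D3(BJ)/def2-SVP in the gas phase on path 1, 7.4 kcal/mol, and that on path 2, 7.2 kcal/mol, are about the same.

Two barriers leave open what the bonds are doing at each transition state. By bond order is meant the Wiberg bond order in the IAO basis, at B3LYP-D3(BJ)/def2-SVP. Take path 1 alone: C3-C8 has made 27% of its change in bond order at the transition state of path 1, and C5-C1 has made 25% of its change in bond order. Is one new bond out in front there? At the transition state of path 1, C3-C8 and C5-C1 are about equally far along. Does path 2 look any different? C3-C1 has made 26% of its change in bond order at the transition state of path 2, and C5-C8 has made 26% of its change in bond order. The same question gets its answer: C5-C8 and C3-C1 are about equally far along at the transition state of path 2. Where on the reaction path do these saddle points stand? The transition state is early in both paths. Can the two structures be told apart by such measures? The two paths are about the same in the mean share of their change in bond order that the two forming bonds have made and the synchronicity, all at the transition state.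

Now set the two barriers side by side and ask how wide the gap is. The barrier in electronic energy above the separated molecules at ωB97M-V/def2-TZVP//B3LYP-D3(BJ)/def2-SVP in the gas phase of path 2 and that of path 1 lie 0.2 kcal/mol apart, which counts as about the same. Does that gap name a path? Path 2 and path 1 lie too close to name a winner.

Where do the paths part, then? In the drawings they part at the ring itself, and what remains to ask is how the two products compare in energy. The reaction energy in electronic energy between the separate, relaxed molecules of the two sides at ωB97M-V/def2-TZVP//B3LYP-D3(BJ)/def2-SVP in the gas phase on path 1, -78.0 kcal/mol, is lower than that on path 2, -76.1 kcal/mol.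

One check is left: do the barriers stay put when the energies come from the method that produced the geometries? The barrier in electronic energy above the separated molecules at B3LYP-D3(BJ)/def2-SVP in the gas phase on path 1, 4.8 kcal/mol, and that on path 2, 4.8 kcal/mol, are about the same.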